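`CC[C@@H:9](c1ccncc1)[C:3](=O)[CH:6]=[N+:1]=[N-:8]>>CC[C@@H:9](c1ccncc1)[CH:6]=[C:3]=O.[N:1]#[N:8]`

`CC[C@@H:9](Cc1ccccc1)[C:3](=O)[CH:6]=[N+:1]=[N-:8]>>CC[C@@H:9](Cc1ccccc1)[CH:6]=[C:3]=O.[N:1]#[N:8]`

Read from left to right, both reactions drawn here are of one class: each is a Wolff rearrangement.

The single change between the two structures: the group on C9, 4-pyridyl in the 4-pyridyl member and benzyl in the benzyl member. In the 4-pyridyl member, the pyridine ring carbon across the ring from the nitrogen is bonded straight to C9. In the benzyl member, a methylene carbon stands between C9 and a phenyl ring. Either way, the group sits right on C9, an atom that gains one bond and loses another.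

Everything else is shared. Each reactant is a diazo ketone. C9 also carries an ethyl group and a hydrogen, and it is bonded to the carbonyl carbon C3. C3 is bonded to C6, which carries one hydrogen and the diazo unit. In that unit, N1 is bonded to C6 and has the formal plus charge, and N8 is the terminal nitrogen with the formal minus charge.

Bonds, the same for both members: C9-C6 forms, C9-C3 breaks, C6-N1 breaks. Between atoms that stay bonded, C3-C6 rises to a double bond and N1-N8 becomes the triple bond of dinitrogen.

Products: a ketene, with C6 double-bonded to C3, C3 double-bonded to the oxygen, and C9 and a hydrogen on C6; plus dinitrogen, made of N1 and N8.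

Gaps of 1.0 kcal/mol or less are left uncalled; the geometries come from B3LYP-D3(BJ)/def2-SVP for both levels; for either member a barrier is the height above the reactant at its lowest located minimum; the kind of energy and the medium stay the same throughout: electronic energy, in the gas phase.

At B3LYP-D3(BJ)/def2-SVP one finds a barrier of 43.5 kcal/mol for the 4-pyridyl member and of 50.1 kcal/mol for the benzyl member; the 4-pyridyl member's is the lower by 6.6 kcal/mol.

At B3LYP-D3(BJ)/def2-TZVP the barrier is 37.3 kcal/mol for the 4-pyridyl member and 45.2 kcal/mol for the benzyl member: the 4-pyridyl member has the lower one, by 7.9 kcal/mol.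

With the change of level the 4-pyridyl member's barrier moves by -6.2 kcal/mol and the benzyl member's by -4.9 kcal/mol; the gap between the two, counted as the benzyl member's barrier less the 4-pyridyl member's, changes from +6.6 kcal/mol to +7.9 kcal/mol, by 1.3 kcal/mol.

Across 135 counted pairs of 108 reactions in this class, a single barrier moves by a median of 5.9 kcal/mol, the gap of a pair by a median of 0.6 kcal/mol, signs left aside; eight of ten gaps keep within 1.1 kcal/mol; 64 of the pairs have a gap that is called at B3LYP-D3(BJ)/def2-SVP: at B3LYP-D3(BJ)/def2-TZVP the order is kept in 52 of these, turned round in none and too close to call in 12; this pair is one of those counted.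

Turning to a further pair of the class, take the gap at B3LYP-D3(BJ)/def2-SVP as the estimate of the gap at B3LYP-D3(BJ)/def2-TZVP, usually to within 1.1 kcal/mol; a barrier by itself moves by 5.9 kcal/mol in the median, at least twice as far as a gap (0.6 kcal/mol); the 1.1 kcal/mol comes from the spread of the gaps' moves and holds nothing of the error of either level.

This pair's gap moves by 1.3 kcal/mol, beyond the 1.1 kcal/mol that eight of ten keep; the 4-pyridyl member has the lower barrier at B3LYP-D3(BJ)/def2-SVP and at B3LYP-D3(BJ)/def2-TZVP alike: the order holds.

How often such an estimate holds was counted on some computed cases of the class; for further cases it may hold less often.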